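`C[N:1]1[C:8](=O)[CH2:4][C@@H:2]1C>>C/[N:1]=[CH:2]/C.O=[C:8]=[CH2:4]` In the drawing a four-membered lactam ring, carrying a methyl group on nitrogen and another on the neighbouring ring carbon, comes apart into an imine and a ketene. Two ring bonds break, C2-C4 and N1-C8; the other two ring bonds are drawn single in the lactam and double in the fragments. In the calculation, where the path ends, the product molecules lie side by side in one complex.

Reactant end of the path, transition state, product end: in that order, the Wiberg orders (IAO basis, at B3LYP-D3(BJ)/def2-SVP) of the bonds that change: C2-C4 0.98, 0.27, 0.00; N1-C8 1.19, 0.63, 0.02; C4-C8 0.93, 1.39, 1.75; C2-N1 0.96, 1.34, 1.93. C2-C4 joins the methyl-bearing ring carbon to the ring methylene group, and N1-C8 is the amide bond of the lactam. Of these two ring bonds, at the transition state C2-C4, which breaks, has gone through 73% of its change in bond order, the most among the bonds that form or break, and N1-C8, which breaks, through 48%, the least. A synchronicity of 1 would mean that the bonds that form or break (C2-C4 and N1-C8) have all gone through the same share of their change in bond order at the transition state; it is 0.79, and the bonds that only change their order are not counted in it.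

Again reactant end, transition state, product end of the path: the labelled atoms' IAO charges, at B3LYP-D3(BJ)/def2-SVP, in e: C4 -0.31, -0.48, -0.53; C8 0.42, 0.40, 0.44; N1 -0.19, -0.26, -0.27; C2 0.02, 0.14, 0.05. C4 is the methylene carbon of the ring, placed next to the carbonyl group, and it ends as the terminal carbon of the ketene. For this atom the calculation finds that on the way to the transition state C4 has become more negative by 0.17 e: the largest such shift among the labelled atoms. C2 is the ring carbon that bears a methyl group and one hydrogen, sits next to nitrogen, and ends as the imine carbon. At this centre, on the way to the transition state C2 has become more positive by 0.12 e: the largest such shift among the labelled atoms. The Wiberg orders of an atom's own changing bonds, summed at the reactant end of the path, then at the transition state, then at the product end: C4 (C2-C4 and C4-C8): 1.91, 1.66, 1.75, with a value at the transition state that is neither its lowest nor its highest by as much as 0.10; C2 (C2-C4 and C2-N1): 1.94, 1.61, 1.93, with its lowest value at the transition state.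

The opening of the lactam ring through a transition state in which the reacting atoms form a ring of four atoms is computed to have a 74.2 kcal/mol barrier in electronic energy above the minimum at the reactant end of the path at ωB97M-V/def2-TZVP//B3LYP-D3(BJ)/def2-SVP in the gas phase.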